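Let us start with what is drawn. The dipole is `[N-:9]=[N+:6]=[CH:8]c1ccccc1`: C8 carries a hydrogen and the phenyl ring and is joined to N6, and N6 is joined to the terminal N9. The partner is `[CH2:3]=[CH:5]COC`: C3 is the unsubstituted methylene end of the alkene, and C5 bears the methoxymethyl group. C8-C3 forms and N9-C5 forms, and the product `COC[C@@H]1C[C@@H](c2ccccc2)N=N1` is a five-membered ring. At the saddle point the reacting atoms form a ring of five atoms as well.

How high is the climb? The forecaster reasoned that the orientation is the natural one for this dipole, so that no penalty for a mismatch should be added. It thought that the phenyl group steadies the diazo compound by conjugation, which should push the barrier up. The forecaster judged that the alkene, with only an alkyl-type substituent and a remote ether oxygen, would be a poor acceptor for the dipole. For the reaction energy, the forecaster argued that two pi bonds would be traded for two sigma bonds in an easy ring, and that the lost conjugation of the dipole should take back part of the gain.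

Before we write any number on the board, the convention: energies are given in electronic energy at ωB97M-V/def2-TZVP//B3LYP-D3(BJ)/def2-SVP in the gas phase, unless something else is named, and a barrier is counted from the separated molecules. For this saddle point we then get a 16.1 kcal/mol barrier in electronic energy above the separated molecules at ωB97M-V/def2-TZVP//B3LYP-D3(BJ)/def2-SVP in the gas phase. On that height, the blind forecast of 19.0 kcal/mol for the barrier in electronic energy above the separated molecules at ωB97M-V/def2-TZVP//B3LYP-D3(BJ)/def2-SVP in the gas phase was 2.9 kcal/mol too high. The other side of the step comes out with a reaction energy of -37.4 kcal/mol in electronic energy between the separate, relaxed molecules of the two sides at ωB97M-V/def2-TZVP//B3LYP-D3(BJ)/def2-SVP in the gas phase. The blind forecast of -35.0 kcal/mol for the reaction energy in electronic energy between the separate, relaxed molecules of the two sides at ωB97M-V/def2-TZVP//B3LYP-D3(BJ)/def2-SVP in the gas phase was 2.4 kcal/mol too high.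

Now we keep the same saddle point and change only the kind of energy. As a start, going from electronic energy to electronic energy with zero-point energy at B3LYP-D3(BJ)/def2-SVP in the gas phase raises the barrier, counted from the separated molecules, by 1.5 kcal/mol. Next, going from electronic energy to enthalpy at B3LYP-D3(BJ)/def2-SVP in the gas phase moves the barrier, counted from the separated molecules, by 1.0 kcal/mol, which counts as about the same. With the harmonic entropy included, going from electronic energy to free energy (harmonic, 1 atm) at B3LYP-D3(BJ)/def2-SVP in the gas phase raises the barrier, counted from the separated molecules, by 13.5 kcal/mol. The treatment of low modes after Grimme lets each vibration's entropy lie between that of a harmonic oscillator and that of a free rotor, closer to the rotor the softer the vibration, while zero-point energy and enthalpy stay harmonic. With it, the calculation has a 31.0 kcal/mol barrier in free energy (low modes after Grimme, 1 atm) above the separated molecules at ωB97M-V/def2-TZVP//B3LYP-D3(BJ)/def2-SVP in the gas phase. What remains is the standard state, and there we write down a 29.1 kcal/mol barrier in free energy (low modes after Grimme, 1 M) above the separated molecules at ωB97M-V/def2-TZVP//B3LYP-D3(BJ)/def2-SVP in the gas phase. Back with plain harmonic modes, the same saddle point stands at a 27.7 kcal/mol barrier in free energy (harmonic, 1 M) above the separated molecules at ωB97M-V/def2-TZVP//B3LYP-D3(BJ)/def2-SVP in the gas phase.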